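`Br[C:4]#[N+:1][O-:9].C[C:7](C)=[CH:2]c1c(F)c(F)c(F)c(F)c1F`

What does exchanging the group on C2 do to the barrier of this ring closure? Let us put both reactions on the board. The pentafluorophenyl member is `Br[C:4]#[N+:1][O-:9].C[C:7](C)=[CH:2]c1c(F)c(F)c(F)c(F)c1F>>C[C:7]1(C)[C:4](Br)=[N:1][O:9][C@H:2]1c1c(F)c(F)c(F)c(F)c1F`, and the dimethylcarbamoyl member is `Br[C:4]#[N+:1][O-:9].CN(C)C(=O)[CH:2]=[C:7](C)C>>CN(C)C(=O)[C@@H:2]1[O:9][N:1]=[C:4](Br)[C:7]1(C)C`. In each, the nitrile oxide `[O-:9][N+:1]#[C:4]Br` meets an alkene whose C7 carries two methyl groups. Two bonds form, C4-C7 and O9-C2, and the five atoms C4, N1, O9, C2 and C7 end up in one ring. The double bond C7-C2 drops to a single bond, and the triple bond C4-N1 drops to a double bond.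

Everything we change sits on C2: the pentafluorophenyl group in one reaction, the dimethylcarbamoyl group in the other. C2 is an atom that gains a bond, the new one to O9. Its neighbour C7 gains the other new bond, the one to C4.

Three questions stand open on the board. Does the barrier respond at all? Does anything shift at the transition state, around O9-C2 or around C4-C7? And where does each reaction finish?

Energies come in now, and we agree on how to read them: unless the sentence names something else, read every energy as electronic energy at ωB97M-V/def2-TZVP on geometries from B3LYP-D3(BJ)/def2-SVP in the gas phase and every barrier as measured from the separated molecules. In the calculation, going from the pentafluorophenyl member to the dimethylcarbamoyl member lowers the barrier in electronic energy above the separated molecules at ωB97M-V/def2-TZVP//B3LYP-D3(BJ)/def2-SVP in the gas phase by 1.1 kcal/mol, from 12.6 kcal/mol to 11.5 kcal/mol.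

Now we look at each transition state, and for that we fix two terms: by bond order is meant the Wiberg bond order in the IAO basis, by charge the IAO charge, at B3LYP-D3(BJ)/def2-SVP. In each, the reacting atoms form a ring of five atoms. The one of the dimethylcarbamoyl member is s-cis: the carbonyl group on C2 has its oxygen on the same side of its bond to C2 as the double bond C7-C2. Where on the path do these structures stand? The transition state is early in both members.

We take O9-C2, the bond on the changed atom, and then C4-C7: how far have these two come, and how evenly? The two members are about the same in the mean share of their change in bond order that the two forming bonds have made, the charge on C4, the charge on O9 and the synchronicity, all at the transition state.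

That leaves the two carbons of the old double bond. C2 carries the change. In the calculation, the charge on C2 at the transition state of the pentafluorophenyl member, -0.13 e, is more positive than that at the transition state of the dimethylcarbamoyl member, -0.17 e. One atom along, the optimised structures have a charge of 0.04 e on C7 at the transition state of the pentafluorophenyl member, beside a charge of 0.06 e on C7 at the transition state of the dimethylcarbamoyl member.

Where does each reaction finish? The rings on the board are `CC1(C)C(Br)=NO[C@H]1c1c(F)c(F)c(F)c(F)c1F` and `CN(C)C(=O)[C@@H]1ON=C(Br)C1(C)C`. For the whole step, the reaction energy in electronic energy between the separate, relaxed molecules of the two sides at ωB97M-V/def2-TZVP//B3LYP-D3(BJ)/def2-SVP in the gas phase for the dimethylcarbamoyl member, -55.6 kcal/mol, is lower than that for the pentafluorophenyl member, -54.0 kcal/mol.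

We close on the pair of barriers once more, from the method that built the geometries: the barrier in electronic energy above the separated molecules at B3LYP-D3(BJ)/def2-SVP in the gas phase for the pentafluorophenyl member, 6.4 kcal/mol, and that for the dimethylcarbamoyl member, 5.6 kcal/mol, are about the same.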